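`CC(C)(N)[C:1](C)=[N+:4]=[C-:5]C`

One bond has to be made: C1-C5 forms. No bond breaks outright. I read this off the reactant, `CC(C)(N)[C:1](C)=[N+:4]=[C-:5]C`, set beside the product, `CC(C)(N)[C:1]1(C)[C:5](C)=[N:4]1`.

I look at the reactant. C1 is doubly bonded to N4, and N4 is doubly bonded to C5. N4 carries the formal positive charge, C5 the formal negative one. C1 and C5 are both bonded to N4, so joining them closes a ring of three atoms. In the product C1-N4 drops to a single bond. The formal charges are gone there.

Now the groups. C1 bears a methyl group and a carbon that holds two methyl groups and an amino group. C5 bears one methyl group. In the product C1 has four single bonds.

What do I want to know about the saddle point? How close are C1 and C5 there? How much bond is there between them? What is left of the double bond between C1 and N4? Where does the charge sit on the two carbons?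

Distance comes before anything else. The calculation gives a C1-C5 distance of 2.01 Å at the transition state.

For bond orders I need a convention: the charges are IAO charges and the bond orders are of Wiberg's kind, in the IAO basis, at B3LYP-D3(BJ)/def2-SVP on the data set's geometries. With that, the calculation gives a C1-C5 bond order of 0.42 at the transition state and a C1-N4 bond order of 1.37. On how far the new bond has come: C1-C5 stands at 20% of its change in bond order. On the look of the saddle point as a whole: this is an early transition state.

Then the charges on the two carbons that join. The calculation puts -0.03 e on C5 at the transition state and 0.21 e on C1.

The geometry is done. Now I ask about energy. How high is the climb? How do the two sides compare? What does the way back cost? I fix the convention for this: the level is B3LYP-D3/TZVP in the gas phase and the energies are given in electronic energy, unless something else is named; a barrier is counted from the reactant as the data set optimised it on its own. Bond orders and charges are ours, at B3LYP-D3(BJ)/def2-SVP on the geometries of the RGD1 data set; the energies are that set's own, at B3LYP-D3/TZVP; the set assigned the saddle point to this reaction with a trained classifier, and it reports no path followed from it at a DFT level.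

For the forward direction the calculation gives a barrier of 41.6 kcal/mol in electronic energy at B3LYP-D3/TZVP in the gas phase (above the reactant as the data set optimised it on its own).

For the two sides it gives a reaction energy in electronic energy at B3LYP-D3/TZVP in the gas phase (between the molecules of the two sides, each as the data set optimised it on its own) that comes to -8.8 kcal/mol.

Opening the ring again is the back reaction, and for it the calculation gives a reverse barrier of 50.3 kcal/mol in electronic energy at B3LYP-D3/TZVP in the gas phase (above the product as the data set optimised it on its own).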